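`C[C:6](C)=[N:7]N[CH:8]=[O:3]`

The bonds to be made and changed run between the labelled atoms C6, N7, C8 and O3 of the reaction as drawn: `C[C:6](C)=[N:7]N[CH:8]=[O:3]>>C[C:6]1(C)[O:3][CH:8]2N[N:7]21`. A class here gathers steps in which the same bonds change; in this step a carbon-nitrogen bond forms, a carbon-oxygen bond forms, a carbon-nitrogen double bond becomes a single bond and a carbon-oxygen double bond becomes a single bond; its fellow members are steps that start from one molecule, from two public data sets, recomputed here. In the steps of one class the same bonds change and the same ones share an atom; the members have at most 8 non-hydrogen atoms. The reactant is the formyl hydrazone of acetone, with a chain that runs from C6 through N7 and an unlabelled nitrogen to C8. C6 carries two methyl groups and is double-bonded to N7. The unlabelled nitrogen carries one hydrogen and links N7 to C8. C8 carries one hydrogen and is double-bonded to O3, and these two atoms make up the formyl group. The new bond C8-N7 forms between the two atoms flanking the unlabelled nitrogen, and the new bond C6-O3 joins the outer atoms of the two double bonds. C8-O3 drops to a single bond, and C6-N7 drops to a single bond. The product is a bicycle whose two rings share the C8-N7 bond: a four-membered ring of C6, O3, C8 and N7, and a three-membered ring of C8, N7 and the unlabelled nitrogen. C8 now bears hydrogen and three ring atoms, and N7 bears three ring atoms. Counted from the minimum at the reactant end of the path: electronic energies, gas phase, geometries from B3LYP-D3(BJ)/def2-SVP throughout. 76.5 kcal/mol at B3LYP/def2-SVP, 76.4 kcal/mol at B3LYP-D3(BJ)/def2-SVP: this step's barrier moves by -0.1 kcal/mol between the two. The class's own record, 36 steps computed alike: a median move of -0.1 kcal/mol, eight of ten from -0.9 kcal/mol to +0.3 kcal/mol: this step lies inside that span. In the median the class hardly moves, by -0.1 kcal/mol: what matters is the allowance; for a next step computed alike expect the barrier at B3LYP-D3(BJ)/def2-SVP within 0.8 kcal/mol of its barrier at B3LYP/def2-SVP plus the class's median: in the class itself that held for eight of ten or more of the steps. If nothing is added, this step's barrier at B3LYP/def2-SVP is 0.1 kcal/mol off the one at B3LYP-D3(BJ)/def2-SVP; the class's median added gives a sum of 76.4 kcal/mol, 0.0 kcal/mol away: within the allowance. This step is itself among the 36 steps counted.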